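A: The forecaster could see the structures, the bonds that change, the level, the medium and the question asked; it could see no number of the calculation.

B: Which step was it looking at?

A: The step as drawn is `CO[C@:1]12C(C)(C)[C@H](OC(C)=O)[C@H:9]([N:6]=[N:5]1)[N:7]=[N:3]2>>CO[C:1]1=[N:5][N:6]=[CH:9][C@@H](OC(C)=O)C1(C)C.[N:7]#[N:3]`.

A: The step drawn here, read from left to right, is a retro-Diels-Alder loss of dinitrogen from the bridged adduct of an azine and an alkene or allene.

B: Read the structure for me.

A: C1 carries the methoxy group and C9 a hydrogen. Three bridges join these two carbons. The first is the azo unit N3-N7, the second is the azo unit N6-N5, and the third is a two-carbon bridge. In that third bridge, the carbon with two methyl groups stands on C1, and the carbon with the ester group stands on C9.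

B: And what has to change?

A: C1-N3 and N7-C9 break, and the N3-N7 unit leaves as dinitrogen. C1-N5 and C9-N6 rise to double bonds, while N6-N5 drops to a single bond. What remains is a six-membered ring.

B: What did the forecaster make of that?

A: The forecaster reasoned that forming the triple bond of dinitrogen should drive the step strongly downhill. It expected that opening the bicyclic cage would add to that drive. It reasoned that a fragmentation of this azo-bridged kind should go easily, and it guessed one figure for the barrier.

B: And the transition state?

A: The forecaster reasoned that so strong a drive should give a transition state resembling the reactant. It expected an early transition state.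

B: Did it tell the two breaking bonds apart?

A: It guessed one length for each. The forecaster reasoned that the methoxy group on C1 would stabilize positive character at that carbon as C1-N3 stretched. So C1-N3 should be the longer of the two at the saddle point.

B: Now the calculation. Where do the energies stand?

A: The level is ωB97M-V/def2-TZVP//B3LYP-D3(BJ)/def2-SVP in the gas phase, the energies are given in free energy (low modes after Grimme, 1 atm) and a barrier is counted from the minimum at the reactant end of the path, unless something else is named. The step comes with a -51.2 kcal/mol reaction energy at ωB97M-V/def2-TZVP//B3LYP-D3(BJ)/def2-SVP in the gas phase, in free energy (low modes after Grimme, 1 atm), between the minima at the two ends of the path.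

B: How high is the climb to the saddle point?

A: On the geometries optimised at B3LYP-D3(BJ)/def2-SVP, the saddle point's and those of the minima on both sides, the barrier in free energy (low modes after Grimme, 1 atm) above the minimum at the reactant end of the path in the gas phase comes to 5.0 kcal/mol at B3LYP-D3(BJ)/def2-SVP, 4.0 kcal/mol at B3LYP-D3(BJ)/def2-TZVP, 7.0 kcal/mol at M06-2X/6-311+G(d,p), 7.8 kcal/mol at ωB97X-D/def2-TZVP and 8.0 kcal/mol at ωB97M-V/def2-TZVP. The blind forecast of 22.0 kcal/mol for the barrier in free energy (low modes after Grimme, 1 atm) above the minimum at the reactant end of the path at ωB97M-V/def2-TZVP//B3LYP-D3(BJ)/def2-SVP in the gas phase proved 14.0 kcal/mol too high.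

B: Take the breaking bonds one at a time, starting with C1-N3.

A: The optimised structures give C1-N3 measuring 1.48 Å at the reactant end of the path and C1-N3 measuring 1.81 Å at the transition state. The forecast of 2.15 Å for C1-N3 proved 0.34 Å too long.

B: And N7-C9?

A: Here the path runs through N7-C9 measuring 1.48 Å at the reactant end of the path and N7-C9 measuring 1.72 Å at the transition state. The forecast of 2.05 Å for N7-C9 proved 0.33 Å too long.

B: Lengths aside, how far have these bonds come at the saddle point?

A: The charges are IAO charges and the bond orders are of Wiberg's kind, in the IAO basis, at B3LYP-D3(BJ)/def2-SVP. The saddle point carries a C1-N3 bond order of 0.55 at the transition state and an N7-C9 bond order of 0.65.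

B: What about the bonds in the ring and the leaving unit?

A: The ring shows a C1-N5 bond order of 1.20, a C9-N6 bond order of 1.22 and an N6-N5 bond order of 1.57. The leaving unit has an N3-N7 bond order of 2.27.

B: Does anything stop along the way?

A: Along the path the bonds change in one stage, with a synchronicity of 0.88 at the transition state.

B: Then put the breaking bonds on a scale.

A: C1-N3 stands at 42% of its change in bond order at the transition state, and N7-C9 stands at 33% of its change in bond order. On average the two breaking bonds stand at 38% of their change in bond order. The blind forecast that the transition state would be early holds: this is an early transition state.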